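Can you walk me through this step, bond by bond, starting from the reactant?

Gladly, and we begin with the reaction as drawn: `COC(=O)[C:3]1=[CH:11][C@H:10]2[O:7][C:5](=O)[C@@H:6]1[C:1](C)=[C:2]2OC>>COC(=O)[c:3]1[cH:11][cH:10][c:2](OC)[c:1](C)[cH:6]1.O=[C:5]=[O:7]`. As drawn, from left to right, this step is a retro-Diels-Alder loss of carbon dioxide from the bicyclic adduct of a 2-pyrone and an alkyne.

Stay for a while with the reactant at the left of the arrow, where every bond is still as drawn. It has a six-membered carbon ring. Going round that ring we meet C3, C11, C10, C2, C1 and C6. C3-C11 and C1-C2 are its two double bonds. The ester group stands on C3, the methyl group on C1 and the methoxy group on C2. C6 and C10 each carry a hydrogen, and these two atoms are also the bridgeheads. Between them runs a bridge of two atoms: C5, a carbonyl carbon, is bonded to C6, O7 is bonded to C10, and C5 and O7 are bonded to each other.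

Now the right of the arrow. The same six ring carbons form a benzene ring, with the ester, methyl and methoxy groups still in their places, and the bridge has left as carbon dioxide. Two bonds break on the way: C6-C5 and C10-O7. O7-C5 rises to a double bond.

To follow this along the path we need energies and bond orders. The level is B3LYP-D3(BJ)/def2-SVP in the gas phase and the energies are given in electronic energy, unless something else is named; a barrier is counted from the minimum at the reactant end of the path. By bond order is meant the Wiberg bond order in the IAO basis.

Where does the transition state lie? The transition state comes at 33% of the stretch of the path in which the bonds change. Watch C6-C5 and C10-O7 there: 33% into the stretch of the path in which the bonds change, the electronic energy at B3LYP-D3(BJ)/def2-SVP in the gas phase stands at 15.0 kcal/mol above the minimum at the reactant end of the path; C6-C5 is 1.71 Å long (bond order 0.69), C10-O7 is 1.92 Å long (0.46).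

How high is the climb from the reactant end? The calculation gives a barrier of 15.0 kcal/mol in electronic energy above the minimum at the reactant end of the path at B3LYP-D3(BJ)/def2-SVP in the gas phase. Beside it stands a barrier of 20.2 kcal/mol in electronic energy above the minimum at the reactant end of the path at ωB97M-V/def2-TZVP//B3LYP-D3(BJ)/def2-SVP in the gas phase.

Do C6-C5 and C10-O7 change together or one after the other? Along the path C6-C5 lags behind C10-O7. C10-O7 is half changed at 34% of the stretch of the path in which the bonds change, and C6-C5 is half changed at 52% of that stretch. The path runs in one stage.

Follow the same two bonds, C6-C5 and C10-O7, on along the path: 100% into the stretch of the path in which the bonds change, the electronic energy at B3LYP-D3(BJ)/def2-SVP in the gas phase stands at 27.9 kcal/mol below the minimum at the reactant end of the path; C6-C5 is 2.36 Å long (bond order 0.08), C10-O7 is 2.40 Å long (0.02). At 100% of that stretch the path is not yet at its end: the energy there lies 28.3 kcal/mol above the minimum at the product end of the path. The step comes out with a -56.2 kcal/mol reaction energy in electronic energy between the minima at the two ends of the path at B3LYP-D3(BJ)/def2-SVP in the gas phase.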